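`[Cl:3][C:9][Cl:7].CC(C)(c1cccc(C#N)c1)[C:2]#[CH:1]`

Two bonds have to be made and none is drawn as broken: C9-C1 and C9-C2, in the reaction `[Cl:3][C:9][Cl:7].CC(C)(c1cccc(C#N)c1)[C:2]#[CH:1]>>CC(C)(c1cccc(C#N)c1)[C:2]1=[CH:1][C@@:9]1([Cl:3])[Cl:7]`. The step drawn here, read from left to right, is an addition of a singlet carbene to an alkyne (a cyclopropene forms).

One partner, `[Cl:3][C:9][Cl:7]`, is a lone carbon, C9, with two chlorines, Cl3 and Cl7, as its only neighbours. The other partner, `[CH:1]#[C:2]C(C)(C)c1cccc(C#N)c1`, is an alkyne with its triple bond at the end of the chain. That triple bond joins C1 and C2. C1 carries the terminal hydrogen. C2 is attached to a carbon with two methyl groups and a benzene ring, and that ring bears a cyano group. The methyl groups, the ring and the cyano group are drawn alike on both sides of the arrow.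

On the right stands `CC(C)([C:2]1=[CH:1][C:9]1([Cl:3])[Cl:7])c1cccc(C#N)c1`. This molecule has a three-membered ring with one double bond in it, and one ring carbon carries both chlorines. In the drawing, C9 is bonded to both C1 and C2, and C1-C2 is a double bond where the left side has a triple bond. Cl3 and Cl7 are on C9 on both sides of the arrow.

The drawing says which atoms end up joined. The numbers have to come from the calculation. For those numbers, energies are given in electronic energy at B3LYP-D3(BJ)/def2-SVP in the gas phase, unless something else is named, and a barrier is counted from the complex of the two partners. Also, by bond order is meant the Wiberg bond order in the IAO basis.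

Take C9 and its distances to C1 and C2: at 2% of the stretch of the path in which the bonds change the electronic energy at B3LYP-D3(BJ)/def2-SVP in the gas phase is 1.2 kcal/mol above the complex of the two partners, with C9-C1 at 2.91 Å (bond order 0.08), C9-C2 at 2.64 Å (0.07).

Where does the transition state lie? The transition state comes at 34% of the stretch of the path in which the bonds change. Judged by how far the bond changes have come, the transition state is early. The path runs in one stage.

How high is the barrier there? The calculation finds a 3.1 kcal/mol barrier in electronic energy above the complex of the two partners at B3LYP-D3(BJ)/def2-SVP in the gas phase. Beside it stands a 6.8 kcal/mol barrier in electronic energy above the complex of the two partners at ωB97M-V/def2-TZVP//B3LYP-D3(BJ)/def2-SVP in the gas phase.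

How do C9-C1 and C9-C2 stand further along the path? In the calculation, at 73% of the stretch of the path in which the bonds change the electronic energy at B3LYP-D3(BJ)/def2-SVP in the gas phase is 18.8 kcal/mol below the complex of the two partners, with C9-C1 at 2.12 Å (bond order 0.73), C9-C2 at 1.51 Å (0.97).

At 73% of that stretch the path is not yet at its end: the energy there lies 48.5 kcal/mol above the minimum at the product end of the path. For the step as drawn, the calculation gives a reaction energy in electronic energy between the minima at the two ends of the path at B3LYP-D3(BJ)/def2-SVP in the gas phase that comes to -67.3 kcal/mol.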